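`C[Si](C)(C)C[CH2:9][CH2:5][O:1][CH:8]=[O:3]>>C[Si](C)(C)C[CH:9]=[CH2:5].[O:1]=[CH:8][OH:3]`

`COC(=O)c1ccc([CH2:9][CH2:5][O:1][CH:8]=[O:3])cc1>>COC(=O)c1ccc([CH:9]=[CH2:5])cc1.[O:1]=[CH:8][OH:3]`

Taken from left to right as drawn, each of the two reactions is an ester pyrolysis (syn elimination of an acid from a carboxylic or carbonic ester).

The one change between the two structures is the group on C9: a (trimethylsilyl)methyl group in the (trimethylsilyl)methyl member, a 4-(methoxycarbonyl)phenyl group in the 4-(methoxycarbonyl)phenyl member. On the left-hand side of each reaction stands a single molecule, an ester of formic acid. Its chain runs from C9, which carries H9, to the methylene carbon C5, then to O1, and on to the formyl carbon C8, which ends in O3 by a double bond. On the right-hand side stand two molecules: an alkene and formic acid. In both members the right-hand side has the new bond H9-O3, and H9-C9 and C5-O1 are gone. C9-C5 rises to a double bond, O1-C8 rises to a double bond, and C8-O3 drops to a single bond. The changed group sits directly on C9, an atom whose bonds change, on both sides of each reaction: on the left C9 is a saturated carbon, and on the right it is the substituted carbon of the alkene, with C5 as the methylene end. In the (trimethylsilyl)methyl member the atom bonded to C9 is a methylene carbon, and the silicon with its three methyl groups lies beyond it. In the 4-(methoxycarbonyl)phenyl member the atom bonded to C9 is a ring carbon, and the methoxycarbonyl group stands at the para position of that ring.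

Lower means more negative or less positive, and a lower member is named only where the two differ by more than 1.0 kcal/mol; structures are not part of the comparison: reactants and products are those optimised at B3LYP-D3(BJ)/def2-SVP for both levels; right-hand side less left-hand side, taken between the separate, relaxed molecules of the two sides: that is either member's reaction energy; only the level changes; the reaction energies stay electronic and in the gas phase.

The (trimethylsilyl)methyl member's reaction energy at B3LYP-D3(BJ)/def2-SVP amounts to 19.1 kcal/mol, the 4-(methoxycarbonyl)phenyl member's to 17.5 kcal/mol, so that the 4-(methoxycarbonyl)phenyl member lies 1.6 kcal/mol lower.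

At B3LYP-D3(BJ)/def2-TZVP the (trimethylsilyl)methyl member shows a reaction energy of 13.4 kcal/mol, the 4-(methoxycarbonyl)phenyl member one of 12.7 kcal/mol; with a difference of 0.7 kcal/mol no lower member is named.

The 4-(methoxycarbonyl)phenyl member's reaction energy less the (trimethylsilyl)methyl member's equals the energy of an exchange on paper, in which the 4-(methoxycarbonyl)phenyl member's reaction runs forwards and the (trimethylsilyl)methyl member's backwards.

The (trimethylsilyl)methyl member's reaction energy shifts by -5.7 kcal/mol between B3LYP-D3(BJ)/def2-SVP and B3LYP-D3(BJ)/def2-TZVP; the 4-(methoxycarbonyl)phenyl member's shifts by -4.8 kcal/mol; that takes the difference from -1.6 kcal/mol to -0.7 kcal/mol: a change of 0.9 kcal/mol.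

Within the class (204 counted pairs from 220 reactions), signs aside, the median is 5.1 kcal/mol for a reaction energy's shift and 0.5 kcal/mol for a difference's change, and 0.9 kcal/mol bounds the change in eight pairs out of ten; 128 pairs can be ranked at B3LYP-D3(BJ)/def2-SVP, and at B3LYP-D3(BJ)/def2-TZVP the ranking is unchanged in 114, reversed in none and lost, as too close, in 14; this pair was itself counted for the class.

In the case of one more pair from this class, the difference at B3LYP-D3(BJ)/def2-SVP is kept as the estimate at B3LYP-D3(BJ)/def2-TZVP, with 0.9 kcal/mol either way covering eight cases out of ten; of the 128 ranked pairs the ranking survives in 114; single reaction energies are shifted at least twice as much, 5.1 kcal/mol against 0.5 kcal/mol in the median; agreement between the two settings is counted; the accuracy of either level is a separate matter.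

This pair's own difference changes by 0.9 kcal/mol between the two settings, within the rule's 0.9 kcal/mol; and a ranking is possible at B3LYP-D3(BJ)/def2-SVP (the 4-(methoxycarbonyl)phenyl member lower) but not at B3LYP-D3(BJ)/def2-TZVP.

How often such an estimate holds was counted on some computed cases of the class; for further cases it may hold less often.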